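How close can someone come to the barrier and the transition state of this step from the drawn structures alone?

Let us begin with what the forecaster could see, and what stayed hidden from it. It had the reaction as drawn: `C/[CH:8]=[CH:3]/[CH:9]=[CH:2]/Cl.FC[CH:7]=[O:6]>>C[C@@H:8]1[CH:3]=[CH:9][C@H:2](Cl)[O:6][C@@H:7]1CF`. It also had the list of bonds that change, with C8-C7 and C2-O6 as the two that form. It saw no energy, no length and no bond order from the calculation.

As drawn, from left to right, this step is a hetero-Diels-Alder reaction of a diene with a heterodienophile. Partner A is `C/[CH:8]=[CH:3]/[CH:9]=[CH:2]/Cl`, which bears C2, C3, C8 and C9, and partner B is `[O:6]=[CH:7]CF`, which bears O6 and C7.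

Read the drawing atom by atom. Partner A is a chain of four carbons, C8, C3, C9 and C2, with double bonds at C8-C3 and C9-C2 and the single bond C3-C9 between them. C8 bears a methyl group and C2 bears a chlorine atom. Partner B has a carbon-oxygen double bond, C7-O6, and C7 bears a fluoromethyl group. Two bonds form, C8-C7 and C2-O6, and a six-membered ring closes that holds five carbons and one oxygen. In that ring C3-C9 rises to a double bond, while C8-C3, C9-C2 and C7-O6 each drop to a single bond.

Now follow the forecaster's thinking. The forecaster reasoned that the carbonyl would be strongly polarised. It expected the fluoromethyl group to pull further density from C7, which would make C7 the most electrophilic centre. It thought the methyl group would enrich C8, which is probably mistaken, since a methyl there tends to push π density away from its own carbon, towards C3 and C2. It argued that the chlorine would push lone-pair density into the chain and give C8 the larger frontier coefficient. The forecaster judged that the oxygen would be the poor end for bond formation. The forecaster concluded that C8-C7 should be the more advanced of the two new bonds at the transition state, with C2-O6 still stretched.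

The forecaster reasoned that no catalyst would be there to activate the carbonyl. It expected a further cost in entropy as two molecules became one. It judged that both points would push the free-energy barrier up. The forecaster pictured one bond well formed and the other still long, and it judged that the transition state would be central.

Now we can open the calculation and take each item in turn. The height of the barrier comes first, and it needs a convention. Unless something else is named, barriers are counted from the separated molecules and given in free energy (low modes after Grimme, 1 M), in the gas phase, at PBE0-D3(BJ)/def2-SVP//B3LYP-D3(BJ)/def2-SVP. The calculation gives a barrier of 29.2 kcal/mol above the separated molecules, in free energy (low modes after Grimme, 1 M) at PBE0-D3(BJ)/def2-SVP//B3LYP-D3(BJ)/def2-SVP in the gas phase. The blind forecast of 32.0 kcal/mol for the barrier in free energy (low modes after Grimme, 1 M) above the separated molecules at PBE0-D3(BJ)/def2-SVP//B3LYP-D3(BJ)/def2-SVP in the gas phase proved 2.8 kcal/mol too high. The step as a whole carries a reaction energy that comes to -19.4 kcal/mol between the separate, relaxed molecules of the two sides, in free energy (low modes after Grimme, 1 M) at PBE0-D3(BJ)/def2-SVP//B3LYP-D3(BJ)/def2-SVP in the gas phase.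

What of the orbitals of the two partners? The gap from the HOMO of partner B to the LUMO of partner A at B3LYP-D3(BJ)/def2-SVP, 6.5 eV, is larger than the gap from the HOMO of partner A to the LUMO of partner B at B3LYP-D3(BJ)/def2-SVP, 4.9 eV.

Turn now to the geometry of the saddle point. Start with the new carbon-carbon bond: the optimised structure has C8-C7 measuring 2.00 Å at the transition state. The forecast of 2.10 Å for C8-C7 proved 0.10 Å too long, which counts as a hit. For the new carbon-oxygen bond the calculation has C2-O6 measuring 2.04 Å. The forecast of 2.40 Å for C2-O6 proved 0.36 Å too long. As a yardstick for those distances, the finished ring has C8-C7 measuring 1.54 Å at the product end of the path and C2-O6 measuring 1.37 Å.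

That leaves the look of the transition state, which takes us to the bonds themselves. The bond orders are of Wiberg's kind, in the IAO basis and the charges are IAO charges, at B3LYP-D3(BJ)/def2-SVP. The two new bonds show a C8-C7 bond order of 0.49 at the transition state and a C2-O6 bond order of 0.34. Along the chain of partner A, the saddle point has a C3-C9 bond order of 1.45, a C8-C3 bond order of 1.35 and a C9-C2 bond order of 1.42. Partner B shows a C7-O6 bond order of 1.40. In terms of progress, C8-C7 has made 50% of its change in bond order, and C2-O6 has made 32% of its change in bond order. On average the two forming bonds stand at 41% of their change in bond order. At the transition state, C8-C7 is further along than C2-O6. The blind forecast that the transition state would be central holds: this is a central transition state. On the same geometries the more reliable ωB97M-V/def2-TZVP puts this step's barrier 7.7 kcal/mol higher than PBE0-D3(BJ)/def2-SVP does. ωB97M-V/def2-TZVP also gives this step a reaction energy of -11.2 kcal/mol in free energy.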